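`C[C:9](C)=[S+:6][O-:5].C1COC(C[C:2]#[CH:7])O1`

Five atoms make the ring I have to watch: C9, S6, O5, C2 and C7. I write the reaction down as drawn: `C[C:9](C)=[S+:6][O-:5].C1COC(C[C:2]#[CH:7])O1>>C[C:9]1(C)[S:6][O:5][C:2](CC2OCCO2)=[CH:7]1`. As drawn, from left to right, this step is a 1,3-dipolar cycloaddition of a sulfine (a thiocarbonyl oxide) to an alkyne.

I read the left partner. C9 carries two methyl groups and is double-bonded to S6. S6 bears the formal plus charge and is bonded to O5, which bears the formal minus charge. Now the right partner. C7 is the terminal alkyne carbon and carries one hydrogen. C2 is its triple-bonded neighbour and carries a methylene group. That methylene group leads on to a ring. The ring has five members, two of them oxygen atoms, and it stands unchanged on both sides of the arrow.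

Now I commit to the bookkeeping. Two bonds form: C9-C7 and O5-C2. C9 then holds two methyl groups, S6 and C7. C9-S6 drops to a single bond. C7-C2 is triple on the left and double on the right. The formal charges on S6 and O5 are gone in the drawn product. I have two things to settle: where the transition state lies on the path, and how the two new bonds share out their change.

I need my terms now. Here the level is B3LYP-D3(BJ)/def2-SVP in the gas phase, energies are told in electronic energy and a barrier is measured from the complex of the two partners, save where something else is named. Bond orders are Wiberg bond orders in the IAO basis and charges are IAO charges. I follow the path from the reactant end and keep my eye on C9-C7 and O5-C2. 26% of the way along the stretch of the path in which the bonds change, the electronic energy at B3LYP-D3(BJ)/def2-SVP in the gas phase lies 20.9 kcal/mol above the complex of the two partners; C9-C7 measures 2.23 Å (bond order 0.26), O5-C2 measures 2.39 Å (0.16).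

Where does the transition state lie? 35% of the stretch of the path in which the bonds change lies before the transition state. I take a second measure at that saddle point, the bond orders of the two forming bonds. The two forming bonds have made 31% of their change in bond order at the transition state, on average: by that measure (under 40% early, over 60% late) it is early; where it lies on the way, in per cent of the stretch, is another measure. How high is that saddle point? The calculation finds a barrier that comes to 22.1 kcal/mol above the complex of the two partners, in electronic energy at B3LYP-D3(BJ)/def2-SVP in the gas phase. Beside it stands a barrier that comes to 28.4 kcal/mol above the complex of the two partners, in electronic energy at ωB97M-V/def2-TZVP//B3LYP-D3(BJ)/def2-SVP in the gas phase.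

Next I compare the two new bonds. Do C9-C7 and O5-C2 change together or one after the other? Along the path C9-C7 changes before O5-C2. C9-C7 has made half of its change by 41% of the stretch of the path in which the bonds change, and O5-C2 has made half of its change by 58% of that stretch. Along the path the bonds change in one stage.

I return to C9-C7 and O5-C2. 97% of the way along the stretch of the path in which the bonds change, the electronic energy at B3LYP-D3(BJ)/def2-SVP in the gas phase lies 35.9 kcal/mol below the complex of the two partners; C9-C7 measures 1.56 Å (bond order 0.97), O5-C2 measures 1.49 Å (0.96). The point at 97% of that stretch is not the path's end: its energy stands 14.8 kcal/mol above the minimum at the product end of the path. The calculation gives a reaction energy that comes to -50.7 kcal/mol between the minima at the two ends of the path, in electronic energy at B3LYP-D3(BJ)/def2-SVP in the gas phase. A basis as small as def2-SVP describes oxidised sulfur poorly. This step's reaction energy is better taken from ωB97M-V/def2-TZVP, which on the same geometries gives -43.6 kcal/mol.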